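Let us start at the board with what is drawn: `CC/[N+:4]([O-:9])=[CH:5]/c1ccccc1.OC[C:2]#[CH:7]>>CC[N:4]1[O:9][CH:7]=[C:2](CO)[C@@H:5]1c1ccccc1`. On the left, N4 carries the ethyl group and is bonded to O9, and C5 carries the phenyl ring and one hydrogen. In the partner, C2 carries the hydroxymethyl group and C7 carries a hydrogen. The step drawn here, read from left to right, is a 1,3-dipolar cycloaddition of a nitrone to an alkyne. Reading across, C5-C2 forms and O9-C7 forms. The new ring holds five atoms: N4, O9, C7, C2 and C5. C5-N4 drops to a single bond, and C2-C7 goes from triple to double as drawn.

The forecaster judged the alkyne to be essentially unactivated. It expected the hydroxymethyl group to help only weakly. The forecaster reasoned that bending the linear alkyne would mainly set the barrier. It expected the phenyl ring on C5 to lose conjugation at the transition state, and that loss should add slightly to the climb. The forecaster reasoned that trading two pi bonds for two sigma bonds would make the step quite exothermic. It expected more release than with an alkene because alkyne pi bonds should be weaker.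

To put numbers on the board we fix one convention: unless something else is named, an energy here is an electronic energy at ωB97M-V/def2-TZVP on geometries from B3LYP-D3(BJ)/def2-SVP in the gas phase and a barrier is counted from the separated molecules. The calculation gives a 15.9 kcal/mol barrier at ωB97M-V/def2-TZVP//B3LYP-D3(BJ)/def2-SVP in the gas phase, in electronic energy, above the separated molecules. As for the climb, the blind forecast of 17.0 kcal/mol for the barrier in electronic energy above the separated molecules at ωB97M-V/def2-TZVP//B3LYP-D3(BJ)/def2-SVP in the gas phase lies 1.1 kcal/mol over the calculated value and counts as a hit.

Now we ask where the count starts. The two partners can also rest together as a complex, and that minimum is a starting point of its own. From that minimum we have a 21.6 kcal/mol barrier at ωB97M-V/def2-TZVP//B3LYP-D3(BJ)/def2-SVP in the gas phase, in electronic energy, above the complex of the two partners. We can put the same question to the method that made the geometries. Counted from the complex of the two partners the barrier in electronic energy at B3LYP-D3(BJ)/def2-SVP in the gas phase is 7.2 kcal/mol higher than counted from the separated molecules. The depth of the complex is no sharp number here: in a double-zeta basis close partners borrow each other's basis functions, and that lowers both the complex and the transition state by a few kcal/mol against the separated molecules.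

Next we leave every structure where it stands and change the method. Keeping the structures of the saddle point and of the minima on both sides as B3LYP-D3(BJ)/def2-SVP gave them, the barrier in electronic energy above the separated molecules in the gas phase is 11.7 kcal/mol at B3LYP-D3(BJ)/def2-SVP, 20.2 kcal/mol at B3LYP/6-31G(d), 16.5 kcal/mol at B3LYP-D3(BJ)/def2-TZVP, 10.2 kcal/mol at PBE0-D3(BJ)/def2-SVP and 15.9 kcal/mol at ωB97M-V/def2-TZVP. We can read each of these as a shift as well. Set against B3LYP-D3(BJ)/def2-SVP, B3LYP/6-31G(d)//B3LYP-D3(BJ)/def2-SVP raises the barrier, counted from the separated molecules, by 8.5 kcal/mol; both barriers are in electronic energy in the gas phase. In the same way, set against B3LYP-D3(BJ)/def2-SVP, B3LYP-D3(BJ)/def2-TZVP//B3LYP-D3(BJ)/def2-SVP raises the barrier, counted from the separated molecules, by 4.8 kcal/mol; both barriers are in electronic energy in the gas phase. And for the remaining method, set against B3LYP-D3(BJ)/def2-SVP, PBE0-D3(BJ)/def2-SVP//B3LYP-D3(BJ)/def2-SVP lowers the barrier, counted from the separated molecules, by 1.5 kcal/mol; both barriers are in electronic energy in the gas phase.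

Last on the board is the medium, with two continuum models for each of two solvents. For the first solvent, at B3LYP-D3(BJ)/def2-SVP, in electronic energy, a conductor-like polarizable continuum model of acetonitrile in place of the gas phase raises the barrier, counted from the separated molecules, by 3.3 kcal/mol, and at B3LYP-D3(BJ)/def2-SVP, in electronic energy, the SMD (solvation model based on density) continuum model of acetonitrile in place of the gas phase raises the barrier, counted from the separated molecules, by 3.1 kcal/mol. For the second solvent, at B3LYP-D3(BJ)/def2-SVP, in electronic energy, a conductor-like polarizable continuum model of toluene in place of the gas phase raises the barrier, counted from the separated molecules, by 1.8 kcal/mol, and at B3LYP-D3(BJ)/def2-SVP, in electronic energy, the SMD (solvation model based on density) continuum model of toluene in place of the gas phase raises the barrier, counted from the separated molecules, by 2.2 kcal/mol.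

Now we follow the step to its end. The path closes with a reaction energy of -39.5 kcal/mol at ωB97M-V/def2-TZVP//B3LYP-D3(BJ)/def2-SVP in the gas phase, in electronic energy, between the minima at the two ends of the path. The same path shows a reaction energy of -36.4 kcal/mol at B3LYP-D3(BJ)/def2-SVP in the gas phase, in electronic energy, between the minima at the two ends of the path. The two sides give a reaction energy of -47.9 kcal/mol at ωB97M-V/def2-TZVP//B3LYP-D3(BJ)/def2-SVP in the gas phase, in electronic energy, between the separate, relaxed molecules of the two sides. The blind forecast of -40.0 kcal/mol for the reaction energy in electronic energy between the separate, relaxed molecules of the two sides at ωB97M-V/def2-TZVP//B3LYP-D3(BJ)/def2-SVP in the gas phase lies 7.9 kcal/mol over the calculated value.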